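Let us start with what sits on the reacting atoms in `C[S@@:3]([CH2:6][CH3:7])=[N:2]S(=O)(=O)c1cccc(F)c1>>[CH2:7]=[CH2:6].C[S:3][NH:2]S(=O)(=O)c1cccc(F)c1`. The sulfur S3 carries a methyl group and an ethyl group, and you see it drawn with a double bond to the nitrogen N2. As drawn, from left to right, this step is a syn elimination of a sulfilimine over five centres, the nitrogen taking the beta hydrogen, giving an alkene and a sulfenamide. What does N2 bear? It bears a sulfonyl group, whose sulfur carries two oxygens and a phenyl ring, and that ring has a fluorine meta to the sulfonyl group. Now look closely at the ethyl group: which carbon is which? C6 is the methylene carbon bonded to S3, C7 is the methyl end, and H7 is one of the three hydrogens on C7. That makes H7 the beta hydrogen, and C7 carries it two bonds away from S3. Which bonds change, then? Take them one at a time, as you would at the board. H7-C7 breaks. H7-N2 forms. C6-S3 breaks, and this bond is the only link between the ethyl carbons and sulfur. C7-C6 rises to a double bond. What do you have at the end? You have the alkene `[CH2:7]=[CH2:6]`, with its new double bond, and the sulfenamide `C[S:3][NH:2]S(=O)(=O)c1cccc(F)c1`, where S3 bears the methyl group and a single bond to N2, and N2 bears the former H7 and the sulfonyl group. Both barriers are electronic energies in the gas phase, counted from the reactant at its lowest located minimum, on geometries from B3LYP-D3(BJ)/def2-SVP. This step's barrier reads 33.9 kcal/mol at M06-2X/def2-TZVP and 35.6 kcal/mol at ωB97M-V/def2-TZVP, a move by +1.7 kcal/mol. In its class the 95 steps computed alike have a median move of +1.2 kcal/mol; the middle eight tenths reach from +0.8 kcal/mol to +1.6 kcal/mol: this step lies over the upper end of that span. What carries over to a next step computed alike is the barrier at M06-2X/def2-TZVP plus the class's median, with an allowance of 0.4 kcal/mol, as an estimate of the barrier at ωB97M-V/def2-TZVP: the sum lay that near in eight of ten or more of the steps counted. Left as it stands, this step's 33.9 kcal/mol at M06-2X/def2-TZVP lies 1.7 kcal/mol from its barrier at ωB97M-V/def2-TZVP; the sum comes to 35.1 kcal/mol with the median, 0.5 kcal/mol away: outside the allowance. The 95 steps counted include this step.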